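Start with what sits at the reacting atoms in `[H]/[N:8]=[CH:3]\C.C#[C:5][CH:4](C)[OH:1]>>C[CH:4]=[O:1].C#[C:5][CH:3](C)[NH2:8]`: C3 carries a methyl group and a hydrogen and is doubly bonded to N8, and C4 carries a methyl group, a hydrogen and the hydroxyl oxygen O1, with C5 as the inner carbon of an ethynyl group next to it. This step is classed by the bonds that change in it: a carbon-carbon bond forms, a hydrogen-nitrogen bond forms, a carbon-carbon bond breaks, a hydrogen-oxygen bond breaks, a carbon-oxygen single bond becomes a double bond and a carbon-nitrogen double bond becomes a single bond; the other members are steps that start from two molecules, taken from a public data set and computed anew, that share this pattern. The class takes in which changing bonds share an atom and leaves out all else in a structure; in size the members go up to 10 non-hydrogen atoms.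

What are the two molecules? On the left stands the imine of acetaldehyde, whose nitrogen N8 bears one hydrogen. On the right stands an alcohol, with H1 as its hydroxyl hydrogen. Which atoms trade partners? H1 is the one hydrogen that changes place: the O1-H1 bond breaks and the H1-N8 bond forms. The ethynyl group changes carbon in the same step: the C4-C5 bond breaks and the C5-C3 bond forms. And the two bonds between carbon and a heteroatom? C4-O1 rises to a double bond and C3-N8 drops to a single bond. At the saddle point O1, H1, N8, C3, C5 and C4 form a ring of six atoms. What comes out? Acetaldehyde, with C4 now bearing its methyl group, its hydrogen and the doubly bonded O1, and an amine, in which C3 bears the ethynyl group and N8 bears two hydrogens, one of them the former H1.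

One level throughout, B3LYP-D3(BJ)/def2-SVP, geometries and harmonic frequencies included; 298.15 K, ideal gases at 1 atm each; in this class two molecules meet at the saddle point; each barrier is taken from the separated molecules. To the electronic barrier are added the changes in zero-point energy and thermal enthalpy and the entropy term, which is minus the temperature times the change in entropy. A correction of +11.8 kcal/mol leads from this step's barrier of 30.4 kcal/mol in electronic energy to 42.2 kcal/mol in free energy. Two molecules become one unit at the saddle point, so free motion turns into vibration: the entropy term alone comes to +13.0 kcal/mol. Counted over 129 of the class's steps, the correction has a median of +11.1 kcal/mol; the middle four fifths reach from +9.9 kcal/mol to +12.4 kcal/mol; the step told here lies inside that range. For a further step of the class: its electronic barrier plus 11.1 kcal/mol, margin 1.3 kcal/mol: enough in at least four of five counted steps. Tried on this step: 30.4 kcal/mol and 11.1 kcal/mol add up to 41.5 kcal/mol; the calculation gives 42.2 kcal/mol: 0.7 kcal/mol off, inside the margin. B3LYP-D3(BJ)/def2-SVP puts this step's electronic barrier too low: on the same geometries ωB97M-V/def2-TZVP gives 41.8 kcal/mol.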